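`c1cc(/[CH:2]=[CH:8]/[O:5][CH2:6][C:4]#[CH:7])co1`

A: A furan ring sits on C2, which is double-bonded to C8. C8 carries O5, and O5 links through the methylene carbon C6 to the alkyne carbons C4 and C7, with C7 as the terminal one. Drawn out: `c1cc(/[CH:2]=[CH:8]/[O:5][CH2:6][C:4]#[CH:7])co1>>c1cc([C@H:2]([CH:7]=[C:4]=[CH2:6])[CH:8]=[O:5])co1`. In the drawn product C2 carries the furan ring, the aldehyde carbon C8 and the allene end C7.

B: So which bonds have to change?

A: C2-C7 forms and O5-C6 breaks. C8-O5 and C4-C6 rise to double bonds, C4-C7 drops from a triple to a double bond, and C2-C8 drops to a single bond. The reacting atoms make up a ring of six atoms.

A: As drawn, from left to right, this step is a propargyl Claisen-type [3,3]-sigmatropic rearrangement to an allene.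

B: What would one expect from the drawing alone?

A: The forecaster reasoned that the step would pass through one cyclic transition state with no intermediate. It argued that the furan ring on C2 should ease the departure of the oxygen. The forecaster thought that C7 would be a poor partner because a linear carbon must bend toward the allene geometry. It concluded that O5-C6 would stretch ahead of the closing of C2-C7.

B: And the position of the transition state, and its height?

A: The forecaster reasoned that a carbonyl replacing an enol ether would supply a strong driving force and that the transition state would sit near the middle. It assumed that conjugation at C2 would lower the barrier of an ordinary aliphatic rearrangement somewhat and that the bending at the alkyne would raise it somewhat.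

B: Then the conventions for the calculation.

A: What follows is electronic energy at B3LYP-D3(BJ)/def2-SVP in the gas phase wherever nothing else is named, with each barrier counted from the minimum at the reactant end of the path. The bond orders are of Wiberg's kind, in the IAO basis.

B: Where do C2-C7 and O5-C6 stand near the start of the stretch?

A: At 3% of the stretch of the path in which the bonds change the electronic energy at B3LYP-D3(BJ)/def2-SVP in the gas phase is 14.7 kcal/mol above the minimum at the reactant end of the path, with C2-C7 at 2.63 Å (bond order 0.04), O5-C6 at 1.47 Å (0.88).

B: Where does the transition state lie?

A: The transition state comes at 39% of the stretch of the path in which the bonds change. The blind forecast that the transition state would be central does not hold: judged by how far the bond changes have come, the transition state is early.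

B: How high is the barrier?

A: The climb comes to a barrier of 30.7 kcal/mol in electronic energy above the minimum at the reactant end of the path at ωB97M-V/def2-TZVP//B3LYP-D3(BJ)/def2-SVP in the gas phase. Beside it stands a barrier of 25.9 kcal/mol in electronic energy above the minimum at the reactant end of the path at B3LYP-D3(BJ)/def2-SVP in the gas phase. The blind forecast of 28.0 kcal/mol for the barrier in electronic energy above the minimum at the reactant end of the path at B3LYP-D3(BJ)/def2-SVP in the gas phase lies 2.1 kcal/mol over the calculated value.

B: Do the two bonds change together or one after the other?

A: The blind forecast that O5-C6 would change before C2-C7 along the path has the numbers leaning for it: they put O5-C6 ahead, though not by enough on every measure for a firm call.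

B: How many stages does the path have?

A: The forecast that the path would run in one stage holds: the path has a single stage.

B: And C2-C7 and O5-C6 beyond the saddle point?

A: At 49% of the stretch of the path in which the bonds change the electronic energy at B3LYP-D3(BJ)/def2-SVP in the gas phase is 24.5 kcal/mol above the minimum at the reactant end of the path, with C2-C7 at 2.16 Å (bond order 0.41), O5-C6 at 1.98 Å (0.33). At 49% of that stretch the path is not yet at its end: the energy there lies 44.3 kcal/mol above the minimum at the product end of the path. The calculation gives a reaction energy of -19.8 kcal/mol in electronic energy between the minima at the two ends of the path at B3LYP-D3(BJ)/def2-SVP in the gas phase.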